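What do the drawn structures say before any energy is asked for? The three-atom partner `[N-:2]=[N+:5]=[O:4]` has a terminal nitrogen N2 with a formal negative charge, a central N5 with a formal positive charge, and a terminal oxygen O4. The other partner, `CC(=O)C1=CC(=O)[CH:7]=[CH:8]C1=O`, is a six-membered ring holding two ring carbonyl groups and two carbon-carbon double bonds. One double bond carries an acetyl group. The other is C7-C8, where each carbon bears one hydrogen and each has a ring carbonyl carbon as its neighbour; the carbonyl next to C8 is the one that also adjoins the acetyl-bearing carbon.

In the product `CC(=O)C1=CC(=O)[C@H:7]2[O:4][N:5]=[N:2][C@H:8]2C1=O`, O4-C7 forms and N2-C8 forms, and C7-C8 and N5-O4 each drop to a single bond. So a new ring is fused onto the old one. At the saddle point the reacting atoms form a ring of five atoms: O4, N5, N2, C8 and C7.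

What has to be fixed before a barrier means anything? Its conventions: energies are given in electronic energy at B3LYP-D3(BJ)/def2-SVP in the gas phase, unless something else is named, and a barrier is counted from the separated molecules. The geometries of the saddle point and of the minima on both sides were optimised at B3LYP-D3(BJ)/def2-SVP; every other level is a single point on those structures.

How high is the saddle point at the geometry's own level? The calculation finds a barrier of 26.0 kcal/mol in electronic energy above the separated molecules at B3LYP-D3(BJ)/def2-SVP in the gas phase. And where does the product lie? The same treatment yields a reaction energy in electronic energy between the separate, relaxed molecules of the two sides at B3LYP-D3(BJ)/def2-SVP in the gas phase that comes to 5.0 kcal/mol.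

What does the second basis set do to this number, with the same functional name? In electronic energy in the gas phase, the change from B3LYP-D3(BJ)/def2-SVP to B3LYP-D3(BJ)/def2-TZVP//B3LYP-D3(BJ)/def2-SVP raises the barrier, counted from the separated molecules, by 3.1 kcal/mol. The product side then shows a reaction energy in electronic energy between the separate, relaxed molecules of the two sides at B3LYP-D3(BJ)/def2-TZVP//B3LYP-D3(BJ)/def2-SVP in the gas phase that comes to 8.1 kcal/mol.

Next, staying with the basis set of the geometry, two other names. In electronic energy in the gas phase, the change from B3LYP-D3(BJ)/def2-SVP to PBE0-D3(BJ)/def2-SVP//B3LYP-D3(BJ)/def2-SVP moves the barrier, counted from the separated molecules, by 0.4 kcal/mol, which counts as about the same. In electronic energy in the gas phase, the change from B3LYP-D3(BJ)/def2-SVP to ωB97X-D/def2-SVP//B3LYP-D3(BJ)/def2-SVP raises the barrier, counted from the separated molecules, by 3.5 kcal/mol.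

The remaining level differs from the geometry's own in both parts of its name. In electronic energy in the gas phase, the change from B3LYP-D3(BJ)/def2-SVP to M06-2X/def2-TZVP//B3LYP-D3(BJ)/def2-SVP raises the barrier, counted from the separated molecules, by 7.0 kcal/mol.

How do all the barriers stand side by side? Computed in this way, keeping the structures of the saddle point and of the minima on both sides as B3LYP-D3(BJ)/def2-SVP gave them, the barrier in electronic energy above the separated molecules in the gas phase is 26.0 kcal/mol at B3LYP-D3(BJ)/def2-SVP, 29.1 kcal/mol at B3LYP-D3(BJ)/def2-TZVP, 33.0 kcal/mol at M06-2X/def2-TZVP, 25.6 kcal/mol at PBE0-D3(BJ)/def2-SVP and 29.5 kcal/mol at ωB97X-D/def2-SVP. Outside that comparison, ωB97M-V/def2-TZVP, which benchmarks usually find more accurate, gives this step a barrier of 29.6 kcal/mol and a reaction energy of -1.2 kcal/mol on the same geometries.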